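How high is the barrier in `O=[S@@:5]1[CH2:3][CH:4]=[CH:9][C@H:2](c2ccc(Cl)cc2)[O:8]1>>O=[S:5]=[O:8].Clc1ccc(/[CH:2]=[CH:9]\[CH:4]=[CH2:3])cc1`, and what does its transition state look like?

At first sight the forecaster thought that the ring would open at C2-O8 and C3-S5 in the same step. Keep the drawing in front of you and read it the way the forecaster did.

The step drawn here, read from left to right, is a retro-hetero-Diels-Alder loss of sulfur dioxide from a sultine to a diene.

Walk round the ring of the reactant, which has six atoms: S5, C3, C4, C9, C2 and O8. S5 bears a second oxygen outside the ring, C3 is a methylene carbon, C4 and C9 share the double bond, and C2 carries the chlorophenyl group. On the product side C3-S5 and C2-O8 break, C4-C9 drops to a single bond, and C3-C4 and C9-C2 each rise to a double bond. O8-S5 rises to a double bond in the sulfur dioxide that leaves.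

Now watch the two bonds that break. The forecaster reasoned that the aryl ring on C2 should stabilise any positive or radical character building there as C2-O8 stretched. It expected C2-O8 to be stretched more in relative terms, and it expected C3-S5 at the unsubstituted methylene to lag. C3-S5 should still be the longer of the two in absolute length, because its equilibrium length was thought to be greater.

For the height of the climb, the forecaster argued from the products. Sulfur dioxide would leave as a very stable small molecule, and the diene would gain aryl conjugation, so the climb should be eased. The forecaster reasoned that substantial bond breaking would have to happen on the way up, and it concluded that the transition state would be late.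

Now let us turn to the calculation and go one question at a time. Take the carbon-sulfur bond. The optimised structures have C3-S5 at 1.89 Å at the reactant end of the path and C3-S5 at 2.26 Å at the transition state. The forecast of 2.45 Å for C3-S5 is 0.19 Å longer than the calculated value.

The carbon-oxygen bond comes next, with C2-O8 at 1.45 Å at the reactant end of the path and C2-O8 at 1.99 Å at the transition state. The forecast of 2.15 Å for C2-O8 is 0.16 Å longer than the calculated value.

For the height of the climb we need a convention. The level is ωB97M-V/def2-TZVP//B3LYP-D3(BJ)/def2-SVP in the gas phase and the energies are given in electronic energy with zero-point energy, unless something else is named; a barrier is counted from the minimum at the reactant end of the path. On that footing the calculation puts the step at a 22.3 kcal/mol barrier in electronic energy with zero-point energy above the minimum at the reactant end of the path at ωB97M-V/def2-TZVP//B3LYP-D3(BJ)/def2-SVP in the gas phase. The blind forecast of 27.0 kcal/mol for the barrier in electronic energy with zero-point energy above the minimum at the reactant end of the path at ωB97M-V/def2-TZVP//B3LYP-D3(BJ)/def2-SVP in the gas phase lies 4.7 kcal/mol over the calculated value.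

The saddle point carries a single imaginary frequency of 367i cm-1. Along that mode, C2-O8 makes up 67% of the stretching of the two breaking bonds in the imaginary mode, and C3-S5 makes up 33% of the stretching of the two breaking bonds in the imaginary mode. For the step as a whole, the calculation reports a reaction energy in electronic energy with zero-point energy between the minima at the two ends of the path at ωB97M-V/def2-TZVP//B3LYP-D3(BJ)/def2-SVP in the gas phase that comes to 1.6 kcal/mol.

One more definition helps now. By bond order is meant the Wiberg bond order in the IAO basis, by charge the IAO charge, at B3LYP-D3(BJ)/def2-SVP. The transition state has a C3-S5 bond order of 0.44 at the transition state and a C2-O8 bond order of 0.37. Among the ring carbons you find a C3-C4 bond order of 1.36, a C9-C2 bond order of 1.32 and a C4-C9 bond order of 1.50. Then there is an O8-S5 bond order of 1.09.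

Look now at the progress of the two breaking bonds. C3-S5 has made 49% of its change in bond order, and C2-O8 has made 60% of its change in bond order. The two breaking bonds have made 54% of their change in bond order on average, with a synchronicity of 0.90 at the transition state. Along the path the bonds change in one stage.

That leaves the place of the saddle point along the path. The blind forecast that the transition state would be late does not hold: this is a central transition state. This step's numbers are for its exo transition state.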